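`CC[C:7](=[O:9])/[C:2](CC#N)=[C:8](/C)[O:6][SiH3:1]`

Which bonds change in the step below, what barrier does it have, and what margin belongs on a further reaction of its class?

As drawn, a silyl group with three hydrogens on Si1 sits on O6, O6 sits on C8, and C8 also carries a methyl group; the reaction is `CC[C:7](=[O:9])/[C:2](CC#N)=[C:8](/C)[O:6][SiH3:1]>>CC/[C:7]([O:9][SiH3:1])=[C:2](\CC#N)[C:8](C)=[O:6]`.

The step drawn here, read from left to right, is a 1,5-shift of a silyl group between the two oxygens of a silyl enol ether of a 1,3-dicarbonyl compound.

The carbon C2 of the reactant bears a cyanomethyl group, and no bond of that group stands among those that change. C2 is double-bonded to C8 and single-bonded to C7. C7 is a ketone carbon: it holds O9 as its carbonyl oxygen and bears an ethyl group. C8 is the enol carbon, with its methyl group and the silyl-bearing oxygen O6. The double bond C2-C8 is drawn with O6 on the same side as C7. The chain O6, C8, C2, C7, O9 therefore has an oxygen at each end, and Si1 is bonded to O6 alone. Reactant and product are isomers, each a neutral molecule with no ring.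

Six bonds change in this one step. At silicon, O9-Si1 forms and O6-Si1 breaks, and Si1 keeps its three hydrogens. Along the chain, the other four bonds change order. C7-C2 rises to a double bond and C2-C8 drops to a single bond. C8-O6 rises to a double bond and O9-C7 drops to a single bond.

What is new in the product, `CC/[C:7]([O:9][SiH3:1])=[C:2](\CC#N)[C:8](C)=[O:6]`, is the place of the silyl group and of the carbon-carbon double bond: O9 bears Si1, C7 is now the enol carbon, and C8 is a ketone carbon with O6 as its carbonyl oxygen. The new double bond is drawn with O9 on the same side as C8.

Both barriers count from the reactant at its lowest located minimum, at B3LYP-D3(BJ)/def2-SVP, with geometries and harmonic frequencies of that level, as an ideal gas at 298.15 K and 1 atm; in this class one molecule passes through the saddle point.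

From electronic to Gibbs free energy a barrier adds three changes: zero-point energy, thermal enthalpy, and entropy times minus the temperature.

The barrier goes from 2.7 kcal/mol in electronic energy to 3.8 kcal/mol in free energy: by +1.1 kcal/mol.

By itself the entropy term is +1.7 kcal/mol: on one molecule's way to the saddle point, translation and nearly all rotation stay as they were.

In the 106 reactions counted for this class the median correction is +1.2 kcal/mol, four in five from +0.4 kcal/mol to +2.2 kcal/mol; here it lies inside that range.

A margin of 1.0 kcal/mol around the electronic barrier plus 1.2 kcal/mol took in at least four in five of these reactions: keep it for a further reaction.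

2.7 kcal/mol plus 1.2 kcal/mol makes 3.9 kcal/mol; computed: 3.8 kcal/mol; the gap, 0.1 kcal/mol, lies inside the margin.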